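`COC(OC)[C:6]1=[CH:3][C@@H:5](C)[N:1]=[N:2][CH2:8]1>>COC(OC)[C:6](/[CH:3]=[CH:5]\C)=[CH2:8].[N:1]#[N:2]`

`C[C@@H:5]1[CH:3]=[C:6](OC(F)(F)F)[CH2:8][N:2]=[N:1]1>>C/[CH:5]=[CH:3]\[C:6](OC(F)(F)F)=[CH2:8].[N:2]#[N:1]`

Each of the two reactions drawn here, read from left to right, is a retro-Diels-Alder loss of dinitrogen from a 3,6-dihydropyridazine to a diene.

The one change between the two structures is the group on C6. The dimethoxymethyl member has a carbon there that carries one hydrogen and two methoxy groups; the trifluoromethoxy member has an oxygen there, bonded on to a carbon with three fluorines. Everything else in the drawing is shared. Each reactant is a six-membered ring of four carbons and two neighbouring nitrogens. N1 and N2 share a double bond, as do C3 and C6. C5 stands between C3 and N1 and carries a methyl group and a hydrogen; C8 is a methylene carbon between N2 and C6. In both reactions C5-N1 and C8-N2 break, and the ring opens. No new bond joins atoms that were apart. C3-C6 drops to a single bond, C5-C3 rises to a double bond, and C6-C8 rises to a double bond. N2-N1 rises to a triple bond. The changed group stands on an atom that keeps all its neighbours: C6 is next to C8, which loses its bond to N2. The products are dinitrogen and an open-chain diene with a methylene end at C8 and the methyl group on C5.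

The barriers are told in electronic energy, in the gas phase; the energies at both levels rest on the geometries optimised at B3LYP-D3(BJ)/def2-SVP; either member's barrier starts from the reactant at its lowest located minimum; which barrier is the lower is said only for gaps over 1.0 kcal/mol.

The dimethoxymethyl member's barrier stands at 16.5 kcal/mol and the trifluoromethoxy member's at 15.4 kcal/mol at M06-2X/def2-TZVP: the two lie 1.1 kcal/mol apart, and the trifluoromethoxy member has the lower barrier.

At ωB97M-V/def2-TZVP the calculation gives 18.2 kcal/mol for the dimethoxymethyl member and 16.4 kcal/mol for the trifluoromethoxy member, a gap of 1.8 kcal/mol with the trifluoromethoxy member as the lower.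

Between M06-2X/def2-TZVP and ωB97M-V/def2-TZVP the two barriers move by +1.7 kcal/mol (the dimethoxymethyl member) and +1.0 kcal/mol (the trifluoromethoxy member); with its sign, as the trifluoromethoxy member's barrier less the dimethoxymethyl member's, the gap reads -1.1 kcal/mol and then -1.8 kcal/mol: a move of 0.7 kcal/mol.

For the 315 pairs counted in this class, which 253 reactions make up, a barrier's move has a median size of 1.1 kcal/mol, a gap's move one of 0.2 kcal/mol, and eight of ten gaps move by no more than 0.3 kcal/mol; counted over the 146 pairs whose gap is called at M06-2X/def2-TZVP: the same order at ωB97M-V/def2-TZVP in 133, the other order in none, too close to call in 13; the count holds this pair too.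

Where a further pair of the class comes in, the gap at M06-2X/def2-TZVP carries over to ωB97M-V/def2-TZVP as it is, within 0.3 kcal/mol in eight cases of ten; a barrier by itself moves by 1.1 kcal/mol in the median, at least twice as far as a gap (0.2 kcal/mol); these numbers leave aside how near either level comes to the truth.

The gap of this pair moves by 0.7 kcal/mol, which lies beyond the 0.3 kcal/mol of eight in ten; and the order stands: the lower barrier is the trifluoromethoxy member's at M06-2X/def2-TZVP and at ωB97M-V/def2-TZVP.

How often such an estimate holds was counted on some computed cases of the class; for further cases it may hold less often.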